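On the left of `CC(C)C[C:9]#[N+:5][CH-:6]/[C:7](C)=[N:3]/C>>CC(C)C[c:9]1[n:3](C)[c:7](C)[cH:6][n:5]1`, C9 carries an isobutyl group and is triply bonded to N5, which bears the formal positive charge. N5 is joined to C6, a carbon with one hydrogen and the formal negative charge. C6 is bonded to C7, which bears a methyl group and a double bond to N3, and N3 carries a methyl group of its own. C9 and N3 are thus the two ends of an open chain, and the right-hand side joins them. As drawn, from left to right, this step is a ring closure of a C-imidoyl nitrile ylide to an imidazole. The product, `C[c:7]1[cH:6][n:5][c:9](CC(C)C)[n:3]1C`, holds a five-membered ring and no formal charges. The drawing marks C9-N3 as the one bond that forms, and no bond breaks. The isobutyl group, both methyl groups and the hydrogen on C6 stay on their atoms, and N5 ends up with no substituent. Written with localised bonds, the ring shows that C7-N3 drops to a single bond and C6-C7 rises to a double bond. C9-N5 is drawn triple on the left and drops to a double bond inside the ring on the right.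

Several questions are now open. How far apart are C9 and N3 at the saddle point? How much has the new bond developed there, and what has happened to the three neighbouring bonds? Does charge shift at either end of the new bond? How high is the barrier, and where does the step end?

The optimised saddle point, with a single imaginary frequency of 117i cm-1, has a C9-N3 distance of 2.65 Å at the transition state. The finished ring has a C9-N3 distance of 1.38 Å at the product end of the path. Bond orders are Wiberg bond orders in the IAO basis and charges are IAO charges, at B3LYP-D3(BJ)/def2-SVP. C9-N3 stands at 8% of its change in bond order at the transition state, with a bond order of 0.17 for C9-N3. The neighbouring bonds at this point carry a bond order of 1.16 for C6-C7, a bond order of 2.09 for C9-N5 and a bond order of 1.69 for C7-N3. The saddle point is early.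

Next come the charges at the two ends of the new bond. The nitrogen end has -0.34 e on N3 at the reactant end of the path and -0.34 e on N3 at the transition state. The carbon end has 0.03 e on C9 at the reactant end of the path and 0.09 e on C9 at the transition state.

The height of the climb is the next question. What follows is free energy (harmonic, 1 M) at B3LYP-D3(BJ)/def2-TZVP on geometries from B3LYP-D3(BJ)/def2-SVP in the gas phase wherever nothing else is named, with each barrier counted from the reactant at its lowest located minimum. The calculation gives a 1.9 kcal/mol barrier in free energy (harmonic, 1 M) above the reactant at its lowest located minimum at B3LYP-D3(BJ)/def2-TZVP//B3LYP-D3(BJ)/def2-SVP in the gas phase. Does a surrounding medium move this barrier? Going from the gas phase to the SMD (solvation model based on density) continuum model of acetonitrile at B3LYP-D3(BJ)/def2-SVP, in electronic energy, moves the barrier, counted from the reactant at its lowest located minimum, by 0.1 kcal/mol, which counts as about the same. For the second medium, going from the gas phase to the SMD (solvation model based on density) continuum model of toluene at B3LYP-D3(BJ)/def2-SVP, in electronic energy, moves the barrier, counted from the reactant at its lowest located minimum, by 0.0 kcal/mol, which counts as about the same. Where, finally, does the step end? The computed end point of the ring closure is a reaction energy of -53.4 kcal/mol in free energy (harmonic, 1 M) between the separate, relaxed molecules of the two sides at B3LYP-D3(BJ)/def2-TZVP//B3LYP-D3(BJ)/def2-SVP in the gas phase. With the geometries unchanged, a better level, ωB97M-V/def2-TZVP, gives this step a reaction energy of -62.8 kcal/mol in free energy.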